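`O=[C:6]1[CH2:2][C@@:1](c2ccccc2)(c2ccc(Cl)cc2)[O:3]1`

Bonds to be made and broken: that is where you start, and the four to watch are C2-C6, C1-O3, C2-C1 and O3-C6 in this reaction: `O=[C:6]1[CH2:2][C@@:1](c2ccccc2)(c2ccc(Cl)cc2)[O:3]1>>O=[C:6]=[O:3].Clc1ccc([C:1](c2ccccc2)=[CH2:2])cc1`. As drawn, from left to right, this step is a loss of carbon dioxide from a beta-lactone ([2+2] cycloreversion to an alkene).

What do you have on the left? One molecule, built around a ring of four atoms: C1, C2, C6 and O3. C6 is the carbonyl carbon of the lactone, bonded to C2 and to the ring oxygen O3, and it also carries an oxygen outside the ring that has no label. C2 is a methylene carbon with two hydrogens. What sits at C1? A phenyl ring, a para-chlorophenyl ring, C2 and O3: four different groups. C1 is a stereocentre and bears no hydrogen. Where is the chlorine? It stands on its ring para to the bond to C1, and neither aromatic ring has a bond that changes.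

Now, which bonds go? C2-C6 breaks, and C1-O3 breaks. Look at the ring: these two bonds share no atom, and each of the four ring atoms is an end of one of them. What about the carbonyl oxygen outside the ring? Its double bond to C6 stands on both sides of the arrow.

And what is made? Here no two atoms become bonded that were apart on the left. C2-C1 rises to a double bond, so an alkene appears with both aromatic rings at C1 and two hydrogens at C2, and it has no stereocentre. O3-C6 rises to a double bond, so C6 bears two oxygens and leaves as carbon dioxide.

Electronic energies in the gas phase, barriers from the reactant at its lowest located minimum; both levels on geometries from B3LYP-D3(BJ)/def2-SVP. Between B3LYP-D3(BJ)/def2-SVP and ωB97M-V/def2-TZVP this step's barrier moves by +7.6 kcal/mol: from 27.0 kcal/mol to 34.6 kcal/mol. The 166 steps of its class computed alike show +6.4 kcal/mol in the median for that change, eight of ten between +4.3 kcal/mol and +8.0 kcal/mol: this step lies inside that span. For a next step of this class computed alike: add the class's median to the barrier at B3LYP-D3(BJ)/def2-SVP and allow for 2.1 kcal/mol: so near the sum came to the barrier at ωB97M-V/def2-TZVP in eight of ten or more of these steps. For this step too the sum came within the allowance: 33.4 kcal/mol, 1.2 kcal/mol from its barrier at ωB97M-V/def2-TZVP.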